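The ring where the bonds change holds six reacting atoms at the saddle point of this step: `COC/[CH:8]=[CH:7]/[CH:2]=[CH2:5].C[C:1]([N+](=O)[O-])=[CH2:3]>>COC[C@H:8]1[CH:7]=[CH:2][CH2:5][C@:1](C)([N+](=O)[O-])[CH2:3]1`. The step drawn here, read from left to right, is a Diels-Alder reaction. The shape of that transition state is exo, with the nitro group as the reference group.

Reading the drawing: C5 is the methylene end of the diene `[CH2:5]=[CH:2]/[CH:7]=[CH:8]/COC`, and C8, at its other end, carries the methoxymethyl group. In `[CH2:3]=[C:1](C)[N+](=O)[O-]`, C1 carries the methyl and nitro groups, and C3 is a methylene end. Two bonds form, C5-C1 and C8-C3. C2-C7 rises to a double bond. C5-C2, C7-C8 and C1-C3 each drop to a single bond. The drawn product, `COC[C@H]1C=CC[C@](C)([N+](=O)[O-])C1`, is a six-membered ring.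

The saddle point and the minima on both sides were optimised at B3LYP-D3(BJ)/def2-SVP. Every other level in these notes is a single point on those geometries. How high is the barrier at each level? How far does the number differ from one level to another? And what is the reaction energy at each?

Unless something else is named, an energy here is an electronic energy at B3LYP-D3(BJ)/def2-SVP in the gas phase and a barrier is counted from the separated molecules. Start with the geometry's own level, where the calculation has a barrier that comes to 8.8 kcal/mol in electronic energy above the separated molecules at B3LYP-D3(BJ)/def2-SVP in the gas phase. The first single point carries a barrier that comes to 13.3 kcal/mol in electronic energy above the separated molecules at B3LYP-D3(BJ)/def2-TZVP//B3LYP-D3(BJ)/def2-SVP in the gas phase. The second comes with a barrier that comes to 10.9 kcal/mol in electronic energy above the separated molecules at PBE0-D3(BJ)/def2-TZVP//B3LYP-D3(BJ)/def2-SVP in the gas phase. The third brings a barrier that comes to 17.3 kcal/mol in electronic energy above the separated molecules at ωB97X-D/def2-TZVP//B3LYP-D3(BJ)/def2-SVP in the gas phase, and the fourth, on another basis set, a barrier that comes to 15.0 kcal/mol in electronic energy above the separated molecules at ωB97X-D/6-311+G(d,p)//B3LYP-D3(BJ)/def2-SVP in the gas phase.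

Now the two ends of the reaction. The geometry's own level yields a -48.6 kcal/mol reaction energy in electronic energy between the separate, relaxed molecules of the two sides at B3LYP-D3(BJ)/def2-SVP in the gas phase. In the same sequence of single points stand a -40.0 kcal/mol reaction energy in electronic energy between the separate, relaxed molecules of the two sides at B3LYP-D3(BJ)/def2-TZVP//B3LYP-D3(BJ)/def2-SVP in the gas phase and a -50.9 kcal/mol reaction energy in electronic energy between the separate, relaxed molecules of the two sides at PBE0-D3(BJ)/def2-TZVP//B3LYP-D3(BJ)/def2-SVP in the gas phase. The sequence closes with a -48.4 kcal/mol reaction energy in electronic energy between the separate, relaxed molecules of the two sides at ωB97X-D/def2-TZVP//B3LYP-D3(BJ)/def2-SVP in the gas phase and a -51.3 kcal/mol reaction energy in electronic energy between the separate, relaxed molecules of the two sides at ωB97X-D/6-311+G(d,p)//B3LYP-D3(BJ)/def2-SVP in the gas phase.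

Last, each single point set against the geometry's own level. For the first one, going from B3LYP-D3(BJ)/def2-SVP to B3LYP-D3(BJ)/def2-TZVP//B3LYP-D3(BJ)/def2-SVP, in electronic energy in the gas phase, raises the barrier, counted from the separated molecules, by 4.5 kcal/mol. For the second, going from B3LYP-D3(BJ)/def2-SVP to PBE0-D3(BJ)/def2-TZVP//B3LYP-D3(BJ)/def2-SVP, in electronic energy in the gas phase, raises the barrier, counted from the separated molecules, by 2.1 kcal/mol. For the third, going from B3LYP-D3(BJ)/def2-SVP to ωB97X-D/def2-TZVP//B3LYP-D3(BJ)/def2-SVP, in electronic energy in the gas phase, raises the barrier, counted from the separated molecules, by 8.5 kcal/mol. And for the fourth, going from B3LYP-D3(BJ)/def2-SVP to ωB97X-D/6-311+G(d,p)//B3LYP-D3(BJ)/def2-SVP, in electronic energy in the gas phase, raises the barrier, counted from the separated molecules, by 6.2 kcal/mol.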